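Which bonds have to be made and broken in `CCC[C@@H:4]([SiH3:1])[C:8](C)=[O:3]>>CCC/[CH:4]=[C:8](\C)[O:3][SiH3:1]`? The step drawn here, read from left to right, is a 1,3-shift of a silyl group from carbon to oxygen. You make Si1-O3 and you break Si1-C4. What is the molecule on the left? It is a ketone: C8 carries a methyl group and a double bond to O3, and its third bond runs to C4. C4 is a stereocentre that bears a hydrogen, a propyl chain and the silyl group. And the molecule on the right? It is a silyl enol ether, with Si1 on O3. C4-C8 rises to a double bond, and C8-O3 drops to a single bond. What do you find at C4 on that side? It is an alkene carbon with one hydrogen and the propyl chain, and the double bond is drawn with that chain on the same side as the methyl group on C8. Both levels are run on one set of geometries, from B3LYP-D3(BJ)/def2-SVP; all energies are electronic energies in the gas phase; reaction energies are differences between the reactant and the product, each at its lowest located minimum. For this step the calculation gives a reaction energy of -5.7 kcal/mol at B3LYP-D3(BJ)/def2-SVP and of -8.6 kcal/mol at B3LYP-D3(BJ)/def2-TZVP, a shift of -2.9 kcal/mol. Within the class, over 203 counted steps, the median shift is -2.5 kcal/mol and eight of ten fall between -3.3 kcal/mol and -1.8 kcal/mol; this step is among those counted and lies inside that span. For a further step in this class, take 2.5 kcal/mol off the value at B3LYP-D3(BJ)/def2-SVP, and the result estimates that step's reaction energy at B3LYP-D3(BJ)/def2-TZVP, allowing 0.8 kcal/mol, as far as that span reaches from the median; that margin is on the change of level alone. For this step the rule yields -5.7 kcal/mol less 2.5 kcal/mol, that is -8.2 kcal/mol, against -8.6 kcal/mol at B3LYP-D3(BJ)/def2-TZVP, a gap of 0.4 kcal/mol, inside the margin.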